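`C/[CH:9]=[CH:3]/[CH2:4][N+:6](C)(C)[O-:1]`

Two methyl groups sit on N6 and one methyl group sits on C9 in the reaction as drawn, `C/[CH:9]=[CH:3]/[CH2:4][N+:6](C)(C)[O-:1]>>C[C@@H:9]([CH:3]=[CH2:4])[O:1][N:6](C)C`. As drawn, from left to right, this step is a [2,3]-Meisenheimer rearrangement of an allylic amine oxide.

The reactant carries two formal charges on adjacent atoms and is neutral overall: N6 has a formal positive charge, and O1, bonded to N6 alone, has a formal negative charge. N6 has four bonds, to O1, to its two methyl groups and to the methylene carbon C4. C4 bears two hydrogens and is joined to C3. C3 bears one hydrogen and is double-bonded to C9, which bears one hydrogen and the methyl group. Across that double bond, the methyl group on C9 and the carbon C4 on C3 are drawn trans. The reacting atoms form an open chain of five, running O1, N6, C4, C3, C9, and the two ends of this chain, O1 and C9, are unbonded in the reactant.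

Between the two structures, C9-O1 forms and joins those two ends. C4-N6 breaks, which separates the nitrogen from the carbon chain. C3-C4 rises to a double bond, and C9-C3 drops to a single bond. The three methyl groups stay on the atoms that bear them in the reactant.

The product has no formal charges. N6 now has three bonds, to O1 and its two methyl groups, and O1 links N6 to C9. C4 is now a methylene end of a terminal alkene. C9 now bears four different groups, namely hydrogen, methyl, O1 and C3, and it is a stereocentre drawn in one configuration.

In this class one molecule passes through the saddle point; level, geometries and harmonic frequencies: B3LYP-D3(BJ)/def2-SVP; an ideal gas, 298.15 K, 1 atm; barriers count from the reactant at its lowest located minimum. The Gibbs free energy of activation is the electronic barrier plus the changes in zero-point energy and thermal enthalpy, plus the entropy term, which is minus the temperature times the change in entropy. The barrier goes from 10.3 kcal/mol in electronic energy to 9.4 kcal/mol in free energy: by -0.9 kcal/mol. 33 reactions counted for the class: a median correction of -0.9 kcal/mol, four in five between -1.8 kcal/mol and -0.3 kcal/mol; here it lies inside that range. A margin of 0.9 kcal/mol around the electronic barrier less 0.9 kcal/mol took in at least four in five of these reactions: keep it for a further reaction. 10.3 kcal/mol less 0.9 kcal/mol leaves 9.4 kcal/mol; computed: 9.4 kcal/mol; the gap, 0.0 kcal/mol, lies inside the margin. On the same geometries the more reliable ωB97M-V/def2-TZVP gives this step an electronic barrier of 21.0 kcal/mol.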